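Let us begin with what the board shows us. On the left we have the ylide `[CH2-:8]/[N+:7](C)=[CH:9]\C`: N7 carries a methyl group, C9 carries a methyl group as well, and C8 is a bare methylene end. Facing it we draw two alkenes, `C=CCOC` and `C=CC(F)(F)F`. Written out for the methoxymethyl member, the reaction is `C/[N+:7]([CH2-:8])=[CH:9]/C.COC[CH:6]=[CH2:2]>>COC[C@H:6]1[C@H:9](C)[N:7](C)[CH2:8][CH2:2]1`. C9-C6 forms, C8-C2 forms, and C6-C2 and N7-C9 each drop to a single bond. The trifluoromethyl member is drawn the same way, with one group exchanged.

That group stands on C6, an atom that takes on a new bond. In one member a saturated carbon links C6 to the oxygen of the methoxymethyl group. In the other, C6 carries the trifluoromethyl group directly.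

The forecaster reasoned that the barrier would depend on how low the empty orbital of the alkene lay. It reasoned that the oxygen could not conjugate with the double bond across the saturated carbon. The forecaster judged that the trifluoromethyl group would pull density out of the double bond and lower that empty orbital. It expected the trifluoromethyl member to have the lower barrier. The forecaster argued that a purely inductive activation would limit the gap between the two barriers.

What follows is electronic energy at ωB97M-V/def2-TZVP on geometries from B3LYP-D3(BJ)/def2-SVP in the gas phase, with each barrier counted from the separated molecules, wherever nothing else is named. The blind forecast that the trifluoromethyl member would have the lower barrier holds: the barrier in electronic energy above the separated molecules at ωB97M-V/def2-TZVP//B3LYP-D3(BJ)/def2-SVP in the gas phase for the trifluoromethyl member, -5.0 kcal/mol, is lower than that for the methoxymethyl member, -0.2 kcal/mol. The blind forecast of 3.0 kcal/mol for the gap by which the trifluoromethyl member would lie below the other, both barriers taken in electronic energy above the separated molecules at ωB97M-V/def2-TZVP//B3LYP-D3(BJ)/def2-SVP in the gas phase, came out 1.8 kcal/mol too small, which counts as a hit. Setting the two members side by side, the barrier in electronic energy above the separated molecules at ωB97M-V/def2-TZVP//B3LYP-D3(BJ)/def2-SVP in the gas phase of the methoxymethyl member lies 4.8 kcal/mol above that of the trifluoromethyl member.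

Now let us look inside each transition state, where the reacting atoms form an endo ring of five atoms. Bond orders are Wiberg bond orders in the IAO basis and charges are IAO charges, at B3LYP-D3(BJ)/def2-SVP. The group stands on C6. The next bond to ask about is C9-C6, and with it C8-C2 at the unsubstituted alkene carbon. C8-C2 and C9-C6 are about equally far along at the transition state of the methoxymethyl member, and C8-C2 and C9-C6 are about equally far along at the transition state of the trifluoromethyl member.

How far have the two bonds come? The mean share of their change in bond order that the two forming bonds have made at the transition state of the methoxymethyl member, 24%, is larger than that at the transition state of the trifluoromethyl member, 17%, and the transition state is early in both members. And how evenly do they change? The synchronicity at the transition state of the trifluoromethyl member, 0.87, is smaller than that at the transition state of the methoxymethyl member, 0.96.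

We turn to the charges on the alkene carbons. At C6, the carbon bearing the group, the charge on C6 at the transition state of the trifluoromethyl member, -0.25 e, is more negative than that at the transition state of the methoxymethyl member, -0.20 e. At C2, the charge on C2 at the transition state of the methoxymethyl member, -0.32 e, is more negative than that at the transition state of the trifluoromethyl member, -0.29 e. On the ylide side, the two members are about the same in the charge on C9 and the charge on C8, all at the transition state.

Where does the step end? The products are `COC[C@@H]1CCN(C)[C@H]1C` and `C[C@H]1[C@H](C(F)(F)F)CCN1C`. For the step as a whole, the reaction energy in electronic energy between the separate, relaxed molecules of the two sides at ωB97M-V/def2-TZVP//B3LYP-D3(BJ)/def2-SVP in the gas phase for the trifluoromethyl member, -76.5 kcal/mol, is lower than that for the methoxymethyl member, -73.5 kcal/mol.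

Finally, the barrier in electronic energy above the separated molecules at B3LYP-D3(BJ)/def2-SVP in the gas phase for the methoxymethyl member, -4.1 kcal/mol, is higher than that for the trifluoromethyl member, -9.1 kcal/mol.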